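In `C[Si](C)(C)[N:9]=[N+:3]=[N-:6].CO[C:5]#[CH:4]>>CO[c:5]1[n:6][n:3][n:9]([Si](C)(C)C)[cH:4]1`, the bonds to be made are N9-C4 and N6-C5, and none has to be broken outright, while N9-N3, N3-N6 and C4-C5 remain as bonds of changed order. The step drawn here, read from left to right, is a 1,3-dipolar cycloaddition of an azide to an alkyne.

The azide is trimethylsilyl azide, a chain of three nitrogens in the sequence N9, N3, N6. N9 is the inner end of that chain: it bears the silicon of the trimethylsilyl group. N6 is the outer end and bears no substituent. As drawn, N9-N3 and N3-N6 are both double bonds, N3 carries a formal positive charge and N6 a formal negative charge. The alkyne is methoxyacetylene. Its C5 bears the methoxy group through the oxygen, its C4 bears one hydrogen, and C4-C5 is drawn as a triple bond.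

The drawn reaction pairs each end of the nitrogen chain with one carbon of the alkyne. N9, the end with the silyl group, is joined to C4, the carbon with the hydrogen. N6, the end with no substituent, is joined to C5, the carbon with the methoxy group. At the saddle point, N9, N3, N6, C5 and C4 form a ring of five atoms.

The product is a triazole. New in it are the N9-C4 and N6-C5 bonds, which close a five-membered ring of three adjacent nitrogens and two carbons. The trimethylsilyl group now stands on a ring nitrogen, N9, the methoxy group on ring carbon C5 and the hydrogen on ring carbon C4, and the formal charges of the azide are gone.

The geometries come from B3LYP-D3(BJ)/def2-SVP; the barriers, electronic energies in the gas phase, count from the separated molecules. This step's barrier is 26.5 kcal/mol at M06-2X/def2-TZVP and 24.0 kcal/mol at ωB97M-V/def2-TZVP: it moves by -2.5 kcal/mol. The class's own record, 131 steps computed alike: a median move of -2.7 kcal/mol, eight of ten from -3.2 kcal/mol to -2.3 kcal/mol: this step lies inside that span. A next step of this class computed alike: its barrier at M06-2X/def2-TZVP plus the class's median, give or take 0.5 kcal/mol, is what to expect at ωB97M-V/def2-TZVP: it held in eight of ten or more of these steps. For this step too the sum came within the allowance: 23.8 kcal/mol, 0.2 kcal/mol from its barrier at ωB97M-V/def2-TZVP; with nothing added the two barriers lie 2.5 kcal/mol apart; this step is one of the 131 steps counted.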